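`Oc1c(oc2cc(C)c(C)cc2c1=O)-c1ccc(c(OC[CH:7]=[CH2:9])[c:4]1)N1CCCC1`

What does it cost to join C4 to C9 in `Oc1c(oc2cc(C)c(C)cc2c1=O)-c1ccc(c(OC[CH:7]=[CH2:9])[c:4]1)N1CCCC1>>c1(oc2cc(c(C)cc2c(=O)c1O)C)-c1ccc(c2[c:4]1[CH2:9][CH:7]CO2)N1CCCC1`? In kind, the step is a closure of a six-membered ring by an aryl radical on an allyl group. In the reactant, C4 is the radical carbon of the benzene ring. One of its ring neighbours bears the allyloxy oxygen, and the other bears the fused bicyclic group. The pyrrolidine nitrogen stands on the ring carbon next to the oxygen-bearing one. C7 and C9 are the two alkene carbons of the allyl group, and C9 is its terminal carbon. The drawn product holds a new six-membered ring that contains the ether oxygen. C9-C4 forms, and no bond breaks as drawn. C9-C7 drops to a single bond, and C7 is the radical carbon of the product. The hydroxyl and carbonyl groups of the bicyclic unit are the same on both sides.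

How far apart do C9 and C4 stand at the saddle point, and how much has the alkene bond stretched there? In the alkene, the optimised structure has C9-C7 of length 1.32 Å at the path's start. Beside it stand C9-C4 measuring 2.34 Å at the transition state and C9-C7 measuring 1.34 Å at the saddle point. The new ring shows C9-C4 of length 1.51 Å at the product end and C9-C7 measuring 1.49 Å at the product end of the path.

How high is the climb, and where does the step finish? The coordinates and energies were produced by the neural network potential OrbMol v2. Throughout, values are gas-phase electronic energy, counted from the starting minimum. The ring closure faces a 9.2 kcal/mol barrier. The step as a whole has a reaction energy that comes to -34.9 kcal/mol from start to end of the path. The path was followed from one initial conformer. The potential aims to copy ωB97M-V/def2-TZVPD.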